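`C[Si](C)(C)O[C@@H:8]1[CH:3]=[C:7](C(F)(F)F)[O:4]1`

Question: what happens, bond by bond, when this ring opens, and what does the opening cost? The ring carbon C8 carries a hydrogen and a trimethylsilyloxy group. C7 carries a trifluoromethyl group, C3 carries one hydrogen and is bonded to both C7 and C8, and O4 links C7 to C8. The step as drawn is `C[Si](C)(C)O[C@@H:8]1[CH:3]=[C:7](C(F)(F)F)[O:4]1>>C[Si](C)(C)O/[CH:8]=[CH:3]/[C:7](C(F)(F)F)=[O:4]`. The step drawn here, read from left to right, is a four-electron ring opening of a 2H-oxete. The starting ring has four members, one oxygen and three carbons.

The drawing shows that O4-C8 breaks. Around it, O4-C7 rises to a double bond, C3-C8 rises to a double bond and C7-C3 drops to a single bond. The product keeps the trimethylsilyloxy group on C8 and the trifluoromethyl group on C7, and O4 ends as the carbonyl oxygen on C7. The charges are IAO charges and the bond orders are of Wiberg's kind, in the IAO basis, at B3LYP-D3(BJ)/def2-SVP. How far has O4-C8 stretched at the transition state, and how far have its neighbours changed by then?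

The path begins with an O4-C8 distance of 1.52 Å at the reactant end of the path and reaches an O4-C8 distance of 2.01 Å at the transition state. Around O4, the saddle point has O4-C8 with a bond order of 0.41 and O4-C7 with a bond order of 1.32. Between the ring carbons, the same structure has C3-C8 with a bond order of 1.08 and C7-C3 with a bond order of 1.55. O4-C8 has covered 54% of the way to its product bond order. Where does this place the structure on the path? The saddle point is central, and the path has a single stage.

Where does charge go as the two ends of the breaking bond part? The calculation has O4 with a charge of -0.40 e at the reactant end of the path and O4 with a charge of -0.49 e at the transition state. Its partner at the other end of the bond shows C8 with a charge of 0.30 e at the reactant end of the path and C8 with a charge of 0.29 e at the transition state.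

How high is the climb? For the energies, read every energy as enthalpy at ωB97X-D/def2-TZVP on geometries from B3LYP-D3(BJ)/def2-SVP in the gas phase unless the sentence names something else, and every barrier as measured from the reactant at its lowest located minimum. The ring opening has a 9.7 kcal/mol barrier at ωB97X-D/def2-TZVP//B3LYP-D3(BJ)/def2-SVP in the gas phase, in enthalpy, above the reactant at its lowest located minimum. Where does the step end? The calculation closes the step with a reaction energy of -27.0 kcal/mol at ωB97X-D/def2-TZVP//B3LYP-D3(BJ)/def2-SVP in the gas phase, in enthalpy, between the reactant and the product, each at its lowest located minimum.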